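Let us put `C[c:4]1[nH][n:7][cH:6][cH:1]1` on the board and read what sits around the reacting atoms. C4 carries the methyl group and is bonded to the ring nitrogen that bears the hydrogen. On its other side C4 is bonded to C1, a ring carbon with one hydrogen. C1 is joined to C6, also a ring carbon with one hydrogen, and C6 is joined to N7, the ring nitrogen that bears no hydrogen. N7 in turn is bonded to the nitrogen with the hydrogen, and that closes the five-membered ring.

Now the product, `C[C:4]12N[N:7]1[CH:6]=[CH:1]2`. Here C4 and N7, which lie across the ring from each other in the reactant, are bonded directly. C4-N7 forms. That one new bond divides the five-membered ring, so the product is drawn as a three-membered ring and a four-membered ring sharing the C4-N7 edge. No bond of the drawn skeleton breaks. At the saddle point the reacting atoms C4 and N7 form a ring of three atoms with the bridging nitrogen.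

The saddle point and the minima on both sides of it were optimised at B3LYP-D3(BJ)/def2-SVP in the gas phase. The other levels we have are single points on those structures. How high is the climb to this saddle point? And how much does that number move when we change the level and keep the structures?

Before any number is written on the board we fix the convention: energies are given in electronic energy at B3LYP-D3(BJ)/def2-SVP in the gas phase, unless something else is named, and a barrier is counted from the minimum at the reactant end of the path.

We take the shifts and then the barriers, one level name after another. The calculation gives that going from B3LYP-D3(BJ)/def2-SVP to B3LYP/def2-SVP//B3LYP-D3(BJ)/def2-SVP, in electronic energy in the gas phase, moves the barrier, counted from the minimum at the reactant end of the path, by 0.2 kcal/mol, which counts as about the same. For the next level, going from B3LYP-D3(BJ)/def2-SVP to M06-2X/def2-TZVP//B3LYP-D3(BJ)/def2-SVP, in electronic energy in the gas phase, lowers the barrier, counted from the minimum at the reactant end of the path, by 3.3 kcal/mol. For the remaining level, going from B3LYP-D3(BJ)/def2-SVP to ωB97M-V/def2-TZVP//B3LYP-D3(BJ)/def2-SVP, in electronic energy in the gas phase, lowers the barrier, counted from the minimum at the reactant end of the path, by 5.5 kcal/mol.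

Now we write the barriers themselves side by side. The calculation gives that, keeping the structures of the saddle point and of the minima on both sides as B3LYP-D3(BJ)/def2-SVP gave them, the barrier in electronic energy above the minimum at the reactant end of the path in the gas phase is 110.2 kcal/mol at B3LYP-D3(BJ)/def2-SVP, 110.0 kcal/mol at B3LYP/def2-SVP, 106.9 kcal/mol at M06-2X/def2-TZVP and 104.7 kcal/mol at ωB97M-V/def2-TZVP.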